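`CC(=O)c1cccc([C:9]#[N+:5][S-:6])c1.CO[CH:8]=[CH2:3]`

A benzene ring sits on C9 and a methoxy group on C8 in the step `CC(=O)c1cccc([C:9]#[N+:5][S-:6])c1.CO[CH:8]=[CH2:3]>>CO[C@H:8]1[C:9](c2cccc(C(C)=O)c2)=[N:5][S:6][CH2:3]1`. The step drawn here, read from left to right, is a 1,3-dipolar cycloaddition of a nitrile sulfide to an alkene. The nitrile sulfide, `CC(=O)c1cccc([C:9]#[N+:5][S-:6])c1`, has a benzene ring with two substituents in a meta relationship: an acetyl group and the unit made of C9, N5 and S6. In that unit, C9 is joined to N5 by a triple bond and N5 is singly bonded to the terminal atom S6. N5 carries a formal positive charge and S6 a formal negative charge. The alkene, `CO[CH:8]=[CH2:3]`, is methyl vinyl ether. Its carbon C8 also bears one hydrogen, and its carbon C3 is a methylene end with two hydrogens. The product is `CO[C@H:8]1[C:9](c2cccc(C(C)=O)c2)=[N:5][S:6][CH2:3]1`. Beside the benzene ring, it holds a five-membered ring made of three carbons, one nitrogen and one sulfur. Two bonds are new on the product side: C9-C8 forms between the two substituted carbons, and S6-C3 forms between the sulfur and the methylene end. No link between two atoms is gone as drawn. C8-C3 drops to a single bond, and C9-N5 is a double bond in the product. N5 and S6 carry no formal charge there. C8 is a stereocentre in the product, drawn with one defined configuration. Only the level of the energy changes: the geometries are those of B3LYP-D3(BJ)/def2-SVP; a reaction energy is the difference between the separate, relaxed molecules of the two sides; electronic energies in the gas phase are used throughout. The reaction energy of this step is -31.2 kcal/mol at B3LYP/def2-SVP, -41.0 kcal/mol at B3LYP-D3(BJ)/def2-SVP; the shift is -9.8 kcal/mol. For this class (792 counted steps), shifts run from -11.9 kcal/mol to -8.1 kcal/mol in eight cases of ten, with a median of -10.1 kcal/mol; this step, one of those counted, lies inside that span. For a further step in this class, the class's rule gives its reaction energy at B3LYP-D3(BJ)/def2-SVP as the one at B3LYP/def2-SVP less 10.1 kcal/mol, give or take 2.0 kcal/mol, as far as that span reaches from the median; that margin is on the change of level alone. Worked on this step, -31.2 kcal/mol less 10.1 kcal/mol makes -41.3 kcal/mol; at B3LYP-D3(BJ)/def2-SVP the calculation gives -41.0 kcal/mol; the difference, 0.3 kcal/mol, is inside the margin. This step's reaction energy is better taken from ωB97M-V/def2-TZVP, which on the same geometries gives -48.6 kcal/mol.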